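Notes to self on `C=[C:4]1[C:6](=O)C[C:8](O)=[C:1]1N>>C=[C:4]=[C:1](N)[C:8]1(O)C[C:6]1=O`. Start with what the drawing shows. The reactant `C=[C:4]1[C:6](=O)C[C:8](O)=[C:1]1N` is a five-membered carbon ring. C4 carries the methylene group that points out of the ring and has C6 and C1 as ring neighbours. C6 is the ketone carbon. C1 bears the amino group, C8 bears the hydroxyl group, and these two carbons share the ring double bond. One ring methylene carbon links C6 and C8.

Now the product `C=[C:4]=[C:1](N)[C:8]1(O)C[C:6]1=O`. C8 and C6 are joined here, so with the methylene carbon between them they make a three-membered ring that keeps the ketone on C6 and the hydroxyl group on C8. C4 has left C6 and is now the middle carbon of an allene. In bond terms: C8-C6 forms, C6-C4 breaks, C1-C4 rises to a double bond, and C8-C1 drops to a single bond. At the saddle point the reacting atoms C1, C4, C6 and C8 form a ring of four atoms.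

The geometries, meaning the saddle point and the minima on either side, come from B3LYP-D3(BJ)/def2-SVP; the other levels are single points on those structures.

Questions to keep open. How high is the barrier for trading the five-membered ring for a three-membered ring and an allene? What does each of the other levels make of it, and how far is each from the geometry's own level?

Convention before any energy: barriers are counted from the minimum at the reactant end of the path; unless something else is named they are given in electronic energy, in the gas phase, at B3LYP-D3(BJ)/def2-SVP.

For the climb itself, with the saddle point and the minima on both sides kept as optimised at B3LYP-D3(BJ)/def2-SVP, the barrier in electronic energy above the minimum at the reactant end of the path in the gas phase comes to 89.5 kcal/mol at B3LYP-D3(BJ)/def2-SVP, 88.7 kcal/mol at B3LYP/def2-SVP, 89.6 kcal/mol at M06-2X/def2-TZVP and 90.4 kcal/mol at ωB97M-V/def2-TZVP.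

The reaction energies get their own paragraph. The geometry's own level yields a reaction energy in electronic energy between the minima at the two ends of the path at B3LYP-D3(BJ)/def2-SVP in the gas phase that comes to 69.4 kcal/mol. Leaving out the D3(BJ) term, I have a reaction energy in electronic energy between the minima at the two ends of the path at B3LYP/def2-SVP//B3LYP-D3(BJ)/def2-SVP in the gas phase that comes to 68.2 kcal/mol. Next comes a reaction energy in electronic energy between the minima at the two ends of the path at M06-2X/def2-TZVP//B3LYP-D3(BJ)/def2-SVP in the gas phase that comes to 65.3 kcal/mol. The fourth entry is a reaction energy in electronic energy between the minima at the two ends of the path at ωB97M-V/def2-TZVP//B3LYP-D3(BJ)/def2-SVP in the gas phase that comes to 67.2 kcal/mol.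

Now the shifts of the barrier, same order of levels. Going from B3LYP-D3(BJ)/def2-SVP to B3LYP/def2-SVP//B3LYP-D3(BJ)/def2-SVP, in electronic energy in the gas phase, moves the barrier, counted from the minimum at the reactant end of the path, by 0.8 kcal/mol, which counts as about the same. Going from B3LYP-D3(BJ)/def2-SVP to M06-2X/def2-TZVP//B3LYP-D3(BJ)/def2-SVP, in electronic energy in the gas phase, moves the barrier, counted from the minimum at the reactant end of the path, by 0.1 kcal/mol, which counts as about the same. Going from B3LYP-D3(BJ)/def2-SVP to ωB97M-V/def2-TZVP//B3LYP-D3(BJ)/def2-SVP, in electronic energy in the gas phase, moves the barrier, counted from the minimum at the reactant end of the path, by 0.9 kcal/mol, which counts as about the same.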